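Which alkyne carbon ends up bonded to the nitrone carbon when this ring nitrone meets this alkyne, and how high is the barrier each way?

Let us start with the drawings and read off what sits where. The first partner is `C1C[N+:3]([O-:7])=[CH:9]C1`, a five-membered ring that holds the nitrogen N3. N3 carries a formal plus charge and bears the oxygen O7, which carries a formal minus charge. N3 is double-bonded to C9, and C9 bears one hydrogen and one ring methylene group. O7 and C9 are the two ends of this molecule that can take up new bonds. The second partner is `c1coc([C:4]#[CH:5])n1`. Its triple bond joins C4 to C5. C4 bears the oxazole ring, attached through the ring carbon that lies between the ring oxygen and the ring nitrogen, and C5 bears only a hydrogen.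

So each molecule offers two different ends, and they can meet in two ways. In one path C9-C4 forms and O7-C5 forms, which puts the substituted carbon on carbon: `[CH:5]1=[C:4](c2ncco2)[C@H:9]2CCC[N:3]2[O:7]1`. In the other path C9-C5 forms and O7-C4 forms, which puts the substituted carbon on oxygen: `[CH:5]1=[C:4](c2ncco2)[O:7][N:3]2CCC[C@H:9]12`. On either path C9-N3 drops to a single bond, the triple bond drops to a double bond, and the atoms C4, C5, O7, N3 and C9 close a new five-membered ring.

What should one expect from the structures alone? The forecaster reasoned that the ring around C9 would steer it toward the bare end C5. It reasoned that the larger orbital coefficients would also pair C5 with C9 and O7 with C4. The forecaster expected that the path with the substituted carbon at oxygen would have the lower barrier. The forecaster thought that the oxazole ring would be only a mild acceptor, and it expected that the preference would be clear but not overwhelming.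

The setting, unless another is named: electronic energy, ωB97M-V/def2-TZVP//B3LYP-D3(BJ)/def2-SVP, the gas phase, with a barrier measured from the separated molecules. On the order of the two barriers, the blind forecast that the substituted carbon at oxygen path would have the lower barrier does not hold: the barrier in electronic energy above the separated molecules at ωB97M-V/def2-TZVP//B3LYP-D3(BJ)/def2-SVP in the gas phase on the substituted carbon at oxygen path, 11.8 kcal/mol, is higher than that on the substituted carbon at carbon path, 6.5 kcal/mol. The blind forecast of 2.5 kcal/mol for the gap by which the substituted carbon at oxygen path would lie below the other, both barriers taken in electronic energy above the separated molecules at ωB97M-V/def2-TZVP//B3LYP-D3(BJ)/def2-SVP in the gas phase, came out 7.8 kcal/mol too large.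

Now set the two paths side by side. In the calculation, the substituted carbon at carbon path is favoured over the substituted carbon at oxygen path, of the paths computed, and the barrier in electronic energy above the separated molecules at ωB97M-V/def2-TZVP//B3LYP-D3(BJ)/def2-SVP in the gas phase of the substituted carbon at oxygen path lies 5.3 kcal/mol above that of the substituted carbon at carbon path.

To compare the two transition states, we need a way of measuring how far each bond has come. Bond orders are Wiberg bond orders in the IAO basis and charges are IAO charges, at B3LYP-D3(BJ)/def2-SVP. The transition state is early in both paths, and the two paths are about the same in the mean share of their change in bond order that the two forming bonds have made and the charge on O7, all at the transition state.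

What of the balance between the two forming bonds? The synchronicity at the transition state of the substituted carbon at oxygen path, 0.70, is smaller than that at the transition state of the substituted carbon at carbon path, 0.89. At the transition state of the substituted carbon at oxygen path, O7-C4 is less advanced than C9-C5.

Where does the charge sit on the three carbons of the forming ring? The calculation places a charge of -0.02 e on C9 at the transition state of the substituted carbon at carbon path, a charge of -0.17 e on C4 and a charge of -0.10 e on C5. The other path shows a charge of -0.04 e on C9 at the transition state of the substituted carbon at oxygen path, a charge of -0.22 e on C5 and a charge of -0.01 e on C4.

At the product end, the reaction energy in electronic energy between the separate, relaxed molecules of the two sides at ωB97M-V/def2-TZVP//B3LYP-D3(BJ)/def2-SVP in the gas phase on the substituted carbon at oxygen path, -52.4 kcal/mol, is higher than that on the substituted carbon at carbon path, -57.3 kcal/mol. Finally, the barrier in electronic energy above the separated molecules at B3LYP-D3(BJ)/def2-SVP in the gas phase on the substituted carbon at oxygen path, 6.2 kcal/mol, is higher than that on the substituted carbon at carbon path, 1.5 kcal/mol.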